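`CC(=O)O/[CH:9]=[CH:7]\[O:5][CH2:8][C:1]#[CH:2]`

Reading the left side: C9 carries an acetoxy group through its oxygen, C7 carries O5, and a double bond joins C9 to C7. O5 goes on to the methylene C8, and C8 is attached to the alkyne, whose inner carbon is C1 and whose terminal carbon C2 bears one hydrogen. The two oxygens on C9 and C7 are drawn cis across that double bond. The step as drawn: `CC(=O)O/[CH:9]=[CH:7]\[O:5][CH2:8][C:1]#[CH:2]>>CC(=O)O[C@H:9]([CH:2]=[C:1]=[CH2:8])[CH:7]=[O:5]`. As drawn, from left to right, this step is a propargyl Claisen-type [3,3]-sigmatropic rearrangement to an allene.

C9 to C2 is a chain of six atoms through C7, O5, C8 and C1. On the product side its two ends are joined: C9-C2 is the new bond, and O5-C8 is lost. C7-O5 rises to a double bond, and C7 with its hydrogen and O5 is now an aldehyde. C9-C7 drops to a single bond. C8-C1 rises to a double bond and C1-C2 drops from triple to a double bond, leaving C2, C1 and C8 as the allene, with C8 a terminal methylene. C9 now has four different partners: its hydrogen, the acetoxy oxygen, C7 and C2, and the product is drawn with one defined configuration there.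

The geometries come from B3LYP-D3(BJ)/def2-SVP and stay the same at both levels; by reaction energy is meant the difference between the reactant and the product, each at its lowest located minimum; electronic energies in the gas phase are used throughout. From M06-2X/def2-TZVP to ωB97M-V/def2-TZVP this step's reaction energy goes from -21.9 kcal/mol to -25.3 kcal/mol; the shift is -3.4 kcal/mol. Within the class, over 197 counted steps, the median shift is -3.1 kcal/mol and eight of ten fall between -3.8 kcal/mol and -2.7 kcal/mol; this step is among those counted and lies inside that span. On a further step of the class, take 3.1 kcal/mol off the value at M06-2X/def2-TZVP, and the result estimates its reaction energy at ωB97M-V/def2-TZVP, with a margin of 0.7 kcal/mol, as far as that span reaches from the median; such a margin covers the move from one level to the other and says nothing of the error left at the second. Worked on this step, -21.9 kcal/mol less 3.1 kcal/mol makes -25.0 kcal/mol; the value computed at ωB97M-V/def2-TZVP is -25.3 kcal/mol, 0.3 kcal/mol away, inside the margin.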